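How high is the barrier of the one step drawn here?

`c1(ccc(cc1)NC(NC(=O)N(C[CH:5]=[CH2:1])c1[c:3]cc(s1)C)=S)S(=O)(N)=O>>S=C(NC(=O)N1c2[c:3](cc(s2)C)[CH2:1][CH:5]C1)Nc1ccc(cc1)S(=O)(=O)N`

Which bonds have to change? In the reactant, C3 is a ring carbon with an unpaired electron, and C1 is the terminal carbon of the allyl double bond. C1-C3 forms. C1-C5 becomes a single bond. No bond is drawn as breaking, and in the product the unpaired electron sits on C5.

The reaction is a six-membered ring closure by an aryl radical onto an allyl group.

What sits next to the reacting atoms? C3 belongs to a thiophene ring that bears a methyl group on a carbon next to sulfur. The ring carbon beside C3 carries a nitrogen atom. That nitrogen holds the allyl group through its methylene carbon, and C5 is the neighbour of this methylene. The same nitrogen also bears a carbonyl group, which leads on to a thiourea unit and a benzene ring with a sulfonamide group. So the radical centre and the double bond belong to one molecule, joined through the nitrogen.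

How long are the two bonds at the saddle point? The optimised structure has a C1-C3 separation of 2.32 Å at the saddle and a C1-C5 distance of 1.35 Å at the saddle point.

How do these distances compare with the two minima? The allyl bond shows a C1-C5 separation of 1.32 Å at the path's start and a C1-C5 distance of 1.49 Å at the end of the path. The new bond shows C1-C3 measuring 1.50 Å at the product end of the path.

Now the energies. For these, gas-phase free energy (low modes after Grimme, at 298 K and 1 atm) is meant, measured from the minimum on the reactant side. Behind both energies and geometries stands OrbMol v2 (a neural network potential).

What does the ring closure cost? The calculation puts it at a 5.9 kcal/mol barrier. One starting conformer stands behind the barrier.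

And where does the step finish? The balance of the step is a -37.9 kcal/mol reaction energy between the minima at either end. The potential was trained to match ωB97M-V in def2-TZVPD.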